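Start with the ring of five atoms in which the bonds change. You have the step in front of you: `C/[N+:7]([O-:2])=[CH:9]/c1cccs1.C[CH:6]=[CH2:8]>>C[N:7]1[O:2][CH2:8][C@H:6](C)[C@H:9]1c1cccs1`. The step drawn here, read from left to right, is a 1,3-dipolar cycloaddition of a nitrone to an alkene.

Read the labels with me. Which atoms does each partner bring? The nitrone brings C9, N7 and O2, and the alkene brings C6 and C8. C9 carries the thiophene ring and N7 carries a methyl group. C6 carries the other methyl group, and C8 is the methylene end. Those five atoms close the ring. C9-C6 is one new bond and O2-C8 is the other, so two bonds form. C9-N7 drops to a single bond, and so does C6-C8. The transition state is endo, with the methyl group on the alkene as the reference.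

So what is open? How high is this saddle point? And when somebody quotes "the barrier", which number is meant? You are looking at one saddle point all the way through, so let us take the kinds of energy one at a time.

We need a convention for this: the level is ωB97M-V/def2-TZVP//B3LYP-D3(BJ)/def2-SVP in the gas phase, the energies are given in electronic energy and a barrier is counted from the complex of the two partners, unless something else is named. The bare electronic energy comes first, and the calculation gives a barrier of 23.4 kcal/mol in electronic energy above the complex of the two partners at ωB97M-V/def2-TZVP//B3LYP-D3(BJ)/def2-SVP in the gas phase.

What happens with zero-point energy included? The saddle point then stands at a barrier of 24.3 kcal/mol in electronic energy with zero-point energy above the complex of the two partners at ωB97M-V/def2-TZVP//B3LYP-D3(BJ)/def2-SVP in the gas phase. Going from electronic energy to electronic energy with zero-point energy at B3LYP-D3(BJ)/def2-SVP in the gas phase moves the barrier, counted from the complex of the two partners, by 0.9 kcal/mol: the two values count as about the same.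

And enthalpy? Here you find a barrier of 22.9 kcal/mol in enthalpy above the complex of the two partners at ωB97M-V/def2-TZVP//B3LYP-D3(BJ)/def2-SVP in the gas phase. Going from electronic energy to enthalpy at B3LYP-D3(BJ)/def2-SVP in the gas phase moves the barrier, counted from the complex of the two partners, by 0.5 kcal/mol: the two values count as about the same.

Now the free energy. With the harmonic treatment, the computed value is a barrier of 28.1 kcal/mol in free energy (harmonic, 1 atm) above the complex of the two partners at ωB97M-V/def2-TZVP//B3LYP-D3(BJ)/def2-SVP in the gas phase. Going from electronic energy to free energy (harmonic, 1 atm) at B3LYP-D3(BJ)/def2-SVP in the gas phase raises the barrier, counted from the complex of the two partners, by 4.7 kcal/mol.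

What about the low modes? Treated after Grimme, they give a barrier of 26.4 kcal/mol in free energy (low modes after Grimme, 1 atm) above the complex of the two partners at ωB97M-V/def2-TZVP//B3LYP-D3(BJ)/def2-SVP in the gas phase. Going from electronic energy to free energy (low modes after Grimme, 1 atm) at B3LYP-D3(BJ)/def2-SVP in the gas phase raises the barrier, counted from the complex of the two partners, by 3.0 kcal/mol.

One choice remains, the standard state. A standard state is the agreed reference at which every species is counted, and for dissolved species that reference is a concentration. Take the harmonic treatment again, and the free energy on that footing is a barrier of 28.1 kcal/mol in free energy (harmonic, 1 M) above the complex of the two partners at ωB97M-V/def2-TZVP//B3LYP-D3(BJ)/def2-SVP in the gas phase. With the low modes after Grimme, you get a barrier of 26.4 kcal/mol in free energy (low modes after Grimme, 1 M) above the complex of the two partners at ωB97M-V/def2-TZVP//B3LYP-D3(BJ)/def2-SVP in the gas phase.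

Where does the step lead? Look at the product, `C[C@H]1CON(C)[C@@H]1c1cccs1`, whose ring has five members: one oxygen, one nitrogen and three carbons.

The step has a reaction energy that comes to -20.6 kcal/mol in electronic energy between the minima at the two ends of the path at ωB97M-V/def2-TZVP//B3LYP-D3(BJ)/def2-SVP in the gas phase. The path shows a reaction energy that comes to -12.2 kcal/mol in electronic energy between the minima at the two ends of the path at B3LYP-D3(BJ)/def2-SVP in the gas phase.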